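`N[C:8](N[CH:9](O)[CH:7]=O)=[O:5]`

An aldehyde group and a hydroxyl group sit on C9 in the reactant, and a urea carbonyl lies one nitrogen away, as drawn in `N[C:8](N[CH:9](O)[CH:7]=O)=[O:5]>>N[C:8]1([O:5][CH:7]=O)N[CH:9]1O`. Sorted by what happens to the bonds, this step stands with steps that start from one molecule, from two public data sets, recomputed alike, in which likewise a carbon-carbon bond forms, a carbon-oxygen bond forms, a carbon-carbon bond breaks and a carbon-oxygen double bond becomes a single bond. For the class it counts which bonds change and which of them share an atom, nothing else in the molecule; no member has more than 10 non-hydrogen atoms. The reactant is a urea: C8 carries the double bond to O5, an amino group and a second nitrogen, and that second nitrogen is bonded to C9. C9 bears a hydroxyl group, one hydrogen and the aldehyde carbon C7, which has its own oxygen and one hydrogen. C9-C7 breaks and C7-O5 forms, which moves the aldehyde carbon from C9 to O5. C9-C8 forms between the two carbons on the second nitrogen, and C8-O5 drops to a single bond. At the saddle point the reacting atoms C7, C8, C9 and O5 form a ring of four atoms. New in the product `N[C:8]1([O:5][CH:7]=O)N[CH:9]1O` is a three-membered ring of C8, C9 and the nitrogen, an aziridine, with a formate ester on C8: O5 now bridges C8 and C7, C7 bears its carbonyl oxygen and one hydrogen, and C9 bears the hydroxyl group and one hydrogen besides its two ring bonds. Both barriers are electronic energies in the gas phase, counted from the minimum at the reactant end of the path, on geometries from B3LYP-D3(BJ)/def2-SVP. From M06-2X/def2-TZVP to ωB97M-V/def2-TZVP this step's barrier goes from 77.3 kcal/mol to 80.0 kcal/mol: by +2.7 kcal/mol. Its class, 119 steps computed alike, has a median of +0.6 kcal/mol for that change, with eight of ten from -1.3 kcal/mol to +2.0 kcal/mol: this step lies over the upper end of that span. Here the allowance outweighs the class's median move, +0.6 kcal/mol; what carries over to a next step computed alike is the barrier at M06-2X/def2-TZVP plus the class's median, with an allowance of 1.9 kcal/mol, as an estimate of the barrier at ωB97M-V/def2-TZVP: of the steps counted, eight of ten or more bear that out. If nothing is added, this step's barrier at M06-2X/def2-TZVP is 2.7 kcal/mol off the one at ωB97M-V/def2-TZVP; once the median is added the distance is 2.1 kcal/mol (the sum: 77.9 kcal/mol): outside the allowance. The 119 steps counted include this step.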